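`[CH2:4]=[CH2:8].Clc1ccc([C:5](=[O:1])[O:7][OH:2])cc1`

Note to self on what the barrier of this one means. C4 and C8 share a double bond and carry only hydrogens, so nothing but hydrogen sits next to the reacting carbons. In the other molecule, O2 carries H2 and is bonded to O7. O7 sits on the carbonyl carbon C5, which also bears O1 and a benzene ring with a chlorine para to C5. As drawn: `[CH2:4]=[CH2:8].Clc1ccc([C:5](=[O:1])[O:7][OH:2])cc1>>[CH2:4]1[CH2:8][O:2]1.Clc1ccc([C:5]([OH:1])=[O:7])cc1`. C4-O2, C8-O2 and H2-O1 form; O2-H2 and O2-O7 break.

The step drawn here, read from left to right, is an epoxidation of an alkene by a peracid (the Prilezhaev reaction).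

The forecaster reasoned that an alkene with no alkyl groups would be a poor partner and should push the barrier up. The forecaster judged that the ring chlorine would make the transferred oxygen more electrophilic and should pull the barrier down somewhat. Those two effects were expected to pull against each other. A weak oxygen-oxygen bond and the alkene pi bond would be traded for two strong carbon-oxygen bonds, and the forecaster expected a large driving force. The forecaster reasoned that the three-membered ring would take back only part of that.

The setting, unless another is named: electronic energy, ωB97M-V/def2-TZVP//B3LYP-D3(BJ)/def2-SVP, the gas phase, with a barrier measured from the separated molecules.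

The calculation finds a barrier of 24.6 kcal/mol above the separated molecules, in electronic energy at ωB97M-V/def2-TZVP//B3LYP-D3(BJ)/def2-SVP in the gas phase. For the climb itself, the blind forecast of 17.0 kcal/mol for the barrier in electronic energy above the separated molecules at ωB97M-V/def2-TZVP//B3LYP-D3(BJ)/def2-SVP in the gas phase turned out 7.6 kcal/mol too low.

Now the kind of energy, starting from that bare electronic value. Zero-point energy brings a barrier of 24.9 kcal/mol above the separated molecules, in electronic energy with zero-point energy at ωB97M-V/def2-TZVP//B3LYP-D3(BJ)/def2-SVP in the gas phase. Enthalpy comes to a barrier of 24.5 kcal/mol above the separated molecules, in enthalpy at ωB97M-V/def2-TZVP//B3LYP-D3(BJ)/def2-SVP in the gas phase.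

The free energy of activation is the difference in free energy between the saddle point and the starting molecules, the quantity that goes into a rate expression.

Here the saddle point stands at a barrier of 34.6 kcal/mol above the separated molecules, in free energy (harmonic, 1 atm) at ωB97M-V/def2-TZVP//B3LYP-D3(BJ)/def2-SVP in the gas phase. With the low modes treated after Grimme, the step has a barrier of 35.5 kcal/mol above the separated molecules, in free energy (low modes after Grimme, 1 atm) at ωB97M-V/def2-TZVP//B3LYP-D3(BJ)/def2-SVP in the gas phase. A change of standard state leads to a barrier of 32.7 kcal/mol above the separated molecules, in free energy (harmonic, 1 M) at ωB97M-V/def2-TZVP//B3LYP-D3(BJ)/def2-SVP in the gas phase. Both treatments at once yield a barrier of 33.6 kcal/mol above the separated molecules, in free energy (low modes after Grimme, 1 M) at ωB97M-V/def2-TZVP//B3LYP-D3(BJ)/def2-SVP in the gas phase.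

Next, the same geometries at other levels. The barrier in electronic energy above the separated molecules in the gas phase, always with the saddle point and the minima on both sides as optimised at B3LYP-D3(BJ)/def2-SVP, comes to 14.7 kcal/mol at B3LYP-D3(BJ)/def2-SVP, 15.0 kcal/mol at B3LYP/6-31G(d), 12.2 kcal/mol at B3LYP-D3(BJ)/6-31G(d), 23.9 kcal/mol at ωB97X-D/def2-SVP and 24.6 kcal/mol at ωB97M-V/def2-TZVP. Measured against the geometry's own level, from B3LYP-D3(BJ)/def2-SVP to B3LYP/6-31G(d)//B3LYP-D3(BJ)/def2-SVP the barrier, counted from the separated molecules, moves by 0.3 kcal/mol: the two values count as about the same; both barriers are in electronic energy in the gas phase. In the same comparison, from B3LYP-D3(BJ)/def2-SVP to B3LYP-D3(BJ)/6-31G(d)//B3LYP-D3(BJ)/def2-SVP the barrier, counted from the separated molecules, falls by 2.5 kcal/mol; both barriers are in electronic energy in the gas phase. Last, from B3LYP-D3(BJ)/def2-SVP to ωB97X-D/def2-SVP//B3LYP-D3(BJ)/def2-SVP the barrier, counted from the separated molecules, rises by 9.2 kcal/mol; both barriers are in electronic energy in the gas phase.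

Now where the step leads. The path ends with a reaction energy that comes to -57.0 kcal/mol between the minima at the two ends of the path, in electronic energy at ωB97M-V/def2-TZVP//B3LYP-D3(BJ)/def2-SVP in the gas phase. The geometry's own level has a reaction energy that comes to -58.4 kcal/mol between the minima at the two ends of the path, in electronic energy at B3LYP-D3(BJ)/def2-SVP in the gas phase. The calculation also holds a reaction energy that comes to -48.8 kcal/mol between the separate, relaxed molecules of the two sides, in electronic energy at ωB97M-V/def2-TZVP//B3LYP-D3(BJ)/def2-SVP in the gas phase. The blind forecast of -50.0 kcal/mol for the reaction energy in electronic energy between the separate, relaxed molecules of the two sides at ωB97M-V/def2-TZVP//B3LYP-D3(BJ)/def2-SVP in the gas phase turned out 1.2 kcal/mol too low, which counts as a hit.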